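Question: which bonds have to be made and broken in `[CH:5]#[N+:9][CH2-:8].C[C:1](C1CC1)=[CH2:6]>>C[C@@:1]1(C2CC2)[CH:5]=[N:9][CH2:8][CH2:6]1`, and what stands at the reacting atoms?

The step drawn here, read from left to right, is a 1,3-dipolar cycloaddition of a nitrile ylide to an alkene.

The bonds to be made are C5-C1 and C8-C6. No pair of bonded atoms comes apart, but C1-C6 drops to a single bond. The nitrile ylide is a chain of three atoms: C5 carries one hydrogen and a triple bond to N9, N9 carries the positive formal charge, and the methylene carbon C8 carries the negative one. The alkene has a methylene end, C6, while C1 bears a methyl group and a cyclopropyl ring. The product is a neutral five-membered ring with the atoms in the order C1, C5, N9, C8, C6. In this ring the carbon-nitrogen triple bond has become a double bond, and C8 and C6 are adjacent methylene groups. C1 is now a stereocentre with four carbon neighbours.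

The comparison is of electronic energies in the gas phase; reaction energies are differences between the separate, relaxed molecules of the two sides; the geometries come from B3LYP-D3(BJ)/def2-SVP and stay the same at both levels.

At M06-2X/def2-TZVP this step's reaction energy is -70.7 kcal/mol; at ωB97M-V/def2-TZVP it is -74.2 kcal/mol: a shift of -3.5 kcal/mol.

Over 262 counted steps of this class, the shift has a median of -3.8 kcal/mol, eight of ten from -4.3 kcal/mol to -3.4 kcal/mol; this step, one of those counted, lies inside that span.

As to a further step of the class, the reaction energy at ωB97M-V/def2-TZVP is estimated as the one at M06-2X/def2-TZVP less 3.8 kcal/mol, give or take 0.5 kcal/mol, that span's farthest reach from its median; what the margin covers is the shift's spread among the counted steps, not the error of either level.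

Applied to this step, the rule turns -70.7 kcal/mol into -74.5 kcal/mol (less 3.8 kcal/mol); at ωB97M-V/def2-TZVP the calculation gives -74.2 kcal/mol, a gap of 0.3 kcal/mol, inside the margin.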